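Reading the drawing first. In the ring of `O=c1o[cH:1][cH:9][c:8](-c2ccccc2)[cH:3]1`, C1 sits next to the ring oxygen, C3 sits next to the lactone carbonyl carbon, and C8 carries the phenyl group. In `CC(=O)[C:5]#[CH:2]`, C5 bears the acetyl group and C2 is the terminal end with its hydrogen. The whole step as drawn is `O=c1o[cH:1][cH:9][c:8](-c2ccccc2)[cH:3]1.CC(=O)[C:5]#[CH:2]>>CC(=O)[C:5]1=[CH:2][C@@H:1]2OC(=O)[C@H:3]1[C:8](c1ccccc1)=[CH:9]2`. As drawn, from left to right, this step is a Diels-Alder reaction of a 2-pyrone with an alkyne. Two bonds form, C3-C5 and C1-C2. In the drawn product, C8-C9 and C5-C2 are double bonds.

How high should the climb be? The forecaster reasoned that the acetyl group should lower the empty orbital of the alkyne. It expected the ring oxygen to raise the filled orbital of the diene. The phenyl group should help a little. The forecaster judged that the stabilisation of the pyrone ring would push the barrier up. It also thought that an alkyne would be a less reactive partner than an alkene.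

The forecaster reasoned that two new bonds at the cost of two pi bonds should pay off strongly. It expected the lost ring stabilisation and the bridged lactone product to reduce that gain. The step should still run downhill.

Now for the energies: unless something else is named, an energy here is an electronic energy at ωB97M-V/def2-TZVP on geometries from B3LYP-D3(BJ)/def2-SVP in the gas phase, and a barrier is counted from the separated molecules. The saddle point stands at a barrier of 18.8 kcal/mol in electronic energy above the separated molecules at ωB97M-V/def2-TZVP//B3LYP-D3(BJ)/def2-SVP in the gas phase. As for the height of the climb, the blind forecast of 25.0 kcal/mol for the barrier in electronic energy above the separated molecules at ωB97M-V/def2-TZVP//B3LYP-D3(BJ)/def2-SVP in the gas phase lies 6.2 kcal/mol over the calculated value.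

Next, the starting point of the count. The two partners also form a complex at the reactant end of the path, and from that minimum the calculation has a barrier of 25.3 kcal/mol in electronic energy above the complex of the two partners at ωB97M-V/def2-TZVP//B3LYP-D3(BJ)/def2-SVP in the gas phase. The two zeros can also be compared at the level of the geometries. Counted from the complex of the two partners the barrier in electronic energy at B3LYP-D3(BJ)/def2-SVP in the gas phase is 8.6 kcal/mol higher than counted from the separated molecules. Keep basis-set superposition in mind: with a double-zeta basis, partners that sit close use each other's basis functions, so the complex and the saddle point both come out a few kcal/mol too low relative to the separated molecules.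

Then the level of theory, with the structures left untouched. With the saddle point and the minima on both sides kept as optimised at B3LYP-D3(BJ)/def2-SVP, the barrier in electronic energy above the separated molecules in the gas phase comes to 13.9 kcal/mol at B3LYP-D3(BJ)/def2-SVP, 17.3 kcal/mol at B3LYP-D3(BJ)/def2-TZVP, 19.5 kcal/mol at M06-2X/def2-TZVP, 11.3 kcal/mol at PBE0-D3(BJ)/def2-SVP and 18.8 kcal/mol at ωB97M-V/def2-TZVP. Shift by shift, going from B3LYP-D3(BJ)/def2-SVP to B3LYP-D3(BJ)/def2-TZVP//B3LYP-D3(BJ)/def2-SVP, in electronic energy in the gas phase, raises the barrier, counted from the separated molecules, by 3.4 kcal/mol, and going from B3LYP-D3(BJ)/def2-SVP to M06-2X/def2-TZVP//B3LYP-D3(BJ)/def2-SVP, in electronic energy in the gas phase, raises the barrier, counted from the separated molecules, by 5.6 kcal/mol. In the other direction, going from B3LYP-D3(BJ)/def2-SVP to PBE0-D3(BJ)/def2-SVP//B3LYP-D3(BJ)/def2-SVP, in electronic energy in the gas phase, lowers the barrier, counted from the separated molecules, by 2.6 kcal/mol.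

Solvent comes next. For acetonitrile, going from the gas phase to a conductor-like polarizable continuum model of acetonitrile at B3LYP-D3(BJ)/def2-SVP, in electronic energy, moves the barrier, counted from the separated molecules, by 0.9 kcal/mol, which counts as about the same, and going from the gas phase to the SMD (solvation model based on density) continuum model of acetonitrile at B3LYP-D3(BJ)/def2-SVP, in electronic energy, moves the barrier, counted from the separated molecules, by 0.4 kcal/mol, which counts as about the same. For toluene, going from the gas phase to a conductor-like polarizable continuum model of toluene at B3LYP-D3(BJ)/def2-SVP, in electronic energy, moves the barrier, counted from the separated molecules, by 0.5 kcal/mol, which counts as about the same, and going from the gas phase to the SMD (solvation model based on density) continuum model of toluene at B3LYP-D3(BJ)/def2-SVP, in electronic energy, moves the barrier, counted from the separated molecules, by 0.7 kcal/mol, which counts as about the same.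

Finally, where the step leads. The step ends with a reaction energy in electronic energy between the minima at the two ends of the path at ωB97M-V/def2-TZVP//B3LYP-D3(BJ)/def2-SVP in the gas phase that comes to -36.7 kcal/mol. The path also shows a reaction energy in electronic energy between the minima at the two ends of the path at B3LYP-D3(BJ)/def2-SVP in the gas phase that comes to -33.7 kcal/mol. The calculation adds a reaction energy in electronic energy between the separate, relaxed molecules of the two sides at ωB97M-V/def2-TZVP//B3LYP-D3(BJ)/def2-SVP in the gas phase that comes to -45.0 kcal/mol. The blind forecast of -21.0 kcal/mol for the reaction energy in electronic energy between the separate, relaxed molecules of the two sides at ωB97M-V/def2-TZVP//B3LYP-D3(BJ)/def2-SVP in the gas phase lies 24.0 kcal/mol over the calculated value.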